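Bonds to make and break in `C=N[C:1](=[O:3])[CH:6](O)[CH:8]=C>>C=N[C:1]1([CH:8]=C)[O:3][CH:6]1O`: C1-C8, C6-O3 and C6-C8, with C1-O3 changing its order. This step is classed by the bonds that change in it: a carbon-carbon bond forms, a carbon-oxygen bond forms, a carbon-carbon bond breaks and a carbon-oxygen double bond becomes a single bond; the other members are steps that start from one molecule, taken from two public data sets and computed anew, that share this pattern. The sorting looks at the changing bonds and at which of them share an atom, at nothing beyond in the molecule; the members hold up to 10 non-hydrogen atoms.

The reactant is an open chain. C1 is a carbonyl carbon: it carries O3 as a double-bonded oxygen, a nitrogen that is itself double-bonded to a methylene end, and C6. C6 is a saturated carbon with one hydrogen and a hydroxyl group, and it links C1 to C8. C8 is the inner carbon of a vinyl group and bears one hydrogen. O3 is bonded to C1 alone. In this step C6-C8 breaks and C1-C8 forms, which hands the vinyl group from C6 to C1. C1-O3 drops to a single bond, and the new bond C6-O3 closes. At the saddle point the reacting atoms C1, O3, C6 and C8 form a ring of four atoms. New in the product is a three-membered ring of C1, C6 and O3, an epoxide. C1 now bears O3, C6, the vinyl group through C8, and the nitrogen with its methylene end. C6 now bears O3, C1, the hydroxyl group and its hydrogen.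

Barriers from the minimum at the reactant end of the path, in electronic energy, in the gas phase, on geometries optimised at B3LYP-D3(BJ)/def2-SVP. From B3LYP-D3(BJ)/def2-SVP to ωB97M-V/def2-TZVP this step's barrier goes from 71.5 kcal/mol to 70.9 kcal/mol: by -0.6 kcal/mol. For that change the class's median is -0.3 kcal/mol over 119 steps computed alike; eight of ten lie between -3.0 kcal/mol and +3.2 kcal/mol; this step lies inside that span. A small median move, -0.3 kcal/mol: the allowance is what to mind; the barrier at ωB97M-V/def2-TZVP of a next step computed alike is estimated by its barrier at B3LYP-D3(BJ)/def2-SVP with the class's median added, give or take 3.5 kcal/mol: of the steps counted, eight of ten or more bear that out. If nothing is added, this step's barrier at B3LYP-D3(BJ)/def2-SVP is 0.6 kcal/mol off the one at ωB97M-V/def2-TZVP; adding the median gives 71.2 kcal/mol and leaves 0.3 kcal/mol: within the allowance. This step is one of the 119 steps counted.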